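Notes to self on the loss of methane from `CO[C@@H](C)CO`. The forecaster could see the drawn structures, the list of bonds that change, the level and the medium. It could see no energy, no distance and no bond order from the calculation.

What the drawing says, written out as `C[O:5][C@H:7](CO)[CH3:9]>>C[O+:5]=[C-:7]CO.[CH4:9]`. C7 carries the methoxy oxygen O5, the hydroxymethyl group, the hydrogen H7 and the methyl carbon C9. C7-C9 breaks. C7-H7 breaks. C9-H7 forms, so the methyl group leaves as methane, `[CH4:9]`. What stays is `C[O+:5]=[C-:7]CO`, where C7 keeps two neighbours and is drawn with a double bond to O5 and separated formal charges. The reacting atoms C7, H7 and C9 make a ring of three atoms at the transition state.

Now the forecast. The forecaster reasoned that two bonds at one carbon are given up for a single new bond to hydrogen and a two-coordinate carbon. It reasoned that no leaving group helps and that such a loss of an alkane should be among the costliest unimolecular routes of a saturated molecule. The forecaster thought the methoxy oxygen would ease the cost through its lone pair, and it thought the hydroxymethyl group would matter hardly at all. The forecaster held that the reverse step would need some climb of its own, so it expected the saddle point to stand above the products. On geometry, the forecaster argued that so costly a step should have a transition state like the products. It expected C7-C9 to be stretched a long way by then, and it expected C9-H7 to be already close to its final length, with H7 bridging the two carbons.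

Then the calculation, geometry to begin with. On the course of the reaction, the path runs in one stage. The starting minimum has a C7-C9 distance of 1.52 Å at the reactant end of the path and a C7-H7 distance of 1.11 Å. The saddle point shows C9-H7 at 1.42 Å and C7-H7 at 1.22 Å and C7-C9 at 2.29 Å at the transition state. For reference, methane ends with a C9-H7 distance of 1.10 Å at the product end of the path. So at the saddle point C9-H7 is longer than the forecaster's words, "close to its final length", would suggest.

For the electronic side I need a convention: bond orders are Wiberg bond orders in the IAO basis and charges are IAO charges, at B3LYP-D3(BJ)/def2-SVP. The calculation gives a bond order of 0.54 for C7-C9 at the transition state and a bond order of 0.33 for C9-H7. The link to oxygen comes with a bond order of 1.18 for O5-C7. As an overall figure, on average the three forming and breaking bonds stand at 38% of their change in bond order.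

Energies next, and the bookkeeping for them: barriers are counted from the minimum at the reactant end of the path; unless something else is named they are given in electronic energy, in the gas phase, at ωB97M-V/def2-TZVP//B3LYP-D3(BJ)/def2-SVP. The calculation gives a barrier of 90.0 kcal/mol in electronic energy above the minimum at the reactant end of the path at ωB97M-V/def2-TZVP//B3LYP-D3(BJ)/def2-SVP in the gas phase. Across the whole step it gives a reaction energy of 59.8 kcal/mol in electronic energy between the minima at the two ends of the path at ωB97M-V/def2-TZVP//B3LYP-D3(BJ)/def2-SVP in the gas phase.

Verdicts, guess by guess. On the height of the climb, the blind forecast of 88.0 kcal/mol for the barrier in electronic energy above the minimum at the reactant end of the path at ωB97M-V/def2-TZVP//B3LYP-D3(BJ)/def2-SVP in the gas phase came out 2.0 kcal/mol too low, which counts as a hit. On the new bond to hydrogen, the blind forecast of 1.45 Å for C9-H7 at the transition state came out 0.03 Å too long, which counts as a hit. On the departing methyl carbon, the forecast of 2.15 Å for C7-C9 came out 0.14 Å too short, which counts as a hit. On where the saddle point sits along the path, the blind forecast that the transition state would be late does not hold: the saddle point is early.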